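I read the drawing first: `CO[C:4]1=[CH:2]C[CH:5]=[CH:7]1.C[C:8]#[C:1]C#N>>CO[C:4]1=[CH:7][C@H:5]2C[C@@H:2]1[C:8](C)=[C:1]2C#N`. A methoxy group sits on C4, right next to C2. A methylene group bridges C2 and C5 in a five-membered ring. On the other molecule, a methyl group sits on C8 and a cyano group on C1. Two bonds must form: C2-C8 and C5-C1. Those two bonds close a new ring of six atoms: C2, C4, C7, C5, C1 and C8. In the product, C4-C7 is drawn double, C2-C4 and C7-C5 are drawn single, and C8-C1 is drawn double. I commit to that bond picture.

As drawn, from left to right, this step is a Diels-Alder reaction with an alkyne as the dienophile.

How high is the climb? The forecaster reasoned that the methoxy group would raise the occupied frontier orbital of the ring. It reasoned that the cyano group would pull density from the alkyne. The forecaster argued that the ring should hold C2 and C5 close together. It concluded that the barrier should sit below that of an unactivated pairing.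

And the energy of the whole step? The forecaster judged that trading a triple bond and two double bonds for two new sigma bonds and two double bonds should be favourable. It expected the methoxy and cyano groups to keep their conjugation in the product.

Now I want a number. The setting, unless another is named: electronic energy, ωB97M-V/def2-TZVP//B3LYP-D3(BJ)/def2-SVP, the gas phase, with a barrier measured from the separated molecules. The calculation gives an 18.9 kcal/mol barrier above the separated molecules, in electronic energy at ωB97M-V/def2-TZVP//B3LYP-D3(BJ)/def2-SVP in the gas phase. The blind forecast of 14.0 kcal/mol for the barrier in electronic energy above the separated molecules at ωB97M-V/def2-TZVP//B3LYP-D3(BJ)/def2-SVP in the gas phase turned out 4.9 kcal/mol too low.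

That count starts from one zero, and I can pick another. Moving the zero gives a 21.0 kcal/mol barrier above the complex of the two partners, in electronic energy at ωB97M-V/def2-TZVP//B3LYP-D3(BJ)/def2-SVP in the gas phase. I check the distance between the two zeros at the geometry's own level. Counted from the complex of the two partners the barrier in electronic energy at B3LYP-D3(BJ)/def2-SVP in the gas phase is 4.3 kcal/mol higher than counted from the separated molecules. One caution: in a basis of this size each partner borrows the other's basis functions once the two are close, which lowers the complex and the transition state by a few kcal/mol against the separated molecules (basis-set superposition).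

Next I keep the structures and change the method. Level after level on the same structures (the saddle point and the minima on both sides, from B3LYP-D3(BJ)/def2-SVP), the barrier in electronic energy above the separated molecules in the gas phase reads 12.9 kcal/mol at B3LYP-D3(BJ)/def2-SVP, 20.4 kcal/mol at B3LYP/6-31G(d), 19.4 kcal/mol at M06-2X/def2-TZVP, 17.0 kcal/mol at ωB97X-D/def2-SVP and 18.9 kcal/mol at ωB97M-V/def2-TZVP. I take the shifts one at a time. For the first method on my list, in electronic energy in the gas phase, the change from B3LYP-D3(BJ)/def2-SVP to B3LYP/6-31G(d)//B3LYP-D3(BJ)/def2-SVP raises the barrier, counted from the separated molecules, by 7.5 kcal/mol. For the second, in electronic energy in the gas phase, the change from B3LYP-D3(BJ)/def2-SVP to M06-2X/def2-TZVP//B3LYP-D3(BJ)/def2-SVP raises the barrier, counted from the separated molecules, by 6.5 kcal/mol. For the third, in electronic energy in the gas phase, the change from B3LYP-D3(BJ)/def2-SVP to ωB97X-D/def2-SVP//B3LYP-D3(BJ)/def2-SVP raises the barrier, counted from the separated molecules, by 4.1 kcal/mol.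

Where does the step lead? It leads to a reaction energy that comes to -38.7 kcal/mol between the separate, relaxed molecules of the two sides, in electronic energy at ωB97M-V/def2-TZVP//B3LYP-D3(BJ)/def2-SVP in the gas phase. The blind forecast of -38.0 kcal/mol for the reaction energy in electronic energy between the separate, relaxed molecules of the two sides at ωB97M-V/def2-TZVP//B3LYP-D3(BJ)/def2-SVP in the gas phase turned out 0.7 kcal/mol too high, which counts as a hit. The path itself has a reaction energy that comes to -36.6 kcal/mol between the minima at the two ends of the path, in electronic energy at ωB97M-V/def2-TZVP//B3LYP-D3(BJ)/def2-SVP in the gas phase. The geometry's own level has a reaction energy that comes to -32.4 kcal/mol between the minima at the two ends of the path, in electronic energy at B3LYP-D3(BJ)/def2-SVP in the gas phase.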